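Which groups sit on the reacting atoms? The drawing shows them: `Cl/[CH:8]=[CH:3]/[CH:5]=[CH2:6].N#C[C:2](C#N)=[CH2:9]>>N#C[C:2]1(C#N)[C@@H:8](Cl)[CH:3]=[CH:5][CH2:6][CH2:9]1`. C8 carries the chlorine and stands at one end of the chain C8, C3, C5, C6, whose other end, C6, is a methylene end. C2 carries two cyano groups, and its neighbour C9 is a methylene end. The step drawn here, read from left to right, is a Diels-Alder reaction. Which bonds have to change? C6-C9 and C8-C2 form. C3-C5 rises to a double bond, while C6-C5, C3-C8 and C9-C2 each drop to a single bond. At the transition state the reacting atoms form a ring of six atoms.

How high should the barrier be? The forecaster reasoned that the two cyano groups would narrow the frontier orbital gap and lower the barrier against an unactivated partner. It expected slight further help from the chlorine as a weak donor. How much energy should the step release? The forecaster reasoned that trading two pi bonds for two sigma bonds should be strongly exothermic. It expected the quaternary carbon beside the chlorine to cost a little of that. It also expected the lost conjugation of the cyano groups with the alkene to cost a little more.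

Before any energy can mean anything, its terms must be fixed: the level is ωB97M-V/def2-TZVP//B3LYP-D3(BJ)/def2-SVP in the gas phase, the energies are given in electronic energy and a barrier is counted from the separated molecules, unless something else is named. How high, then, is the saddle point? The calculation places it at a barrier of 13.5 kcal/mol at ωB97M-V/def2-TZVP//B3LYP-D3(BJ)/def2-SVP in the gas phase, in electronic energy, above the separated molecules. The blind forecast of 12.0 kcal/mol for the barrier in electronic energy above the separated molecules at ωB97M-V/def2-TZVP//B3LYP-D3(BJ)/def2-SVP in the gas phase proved 1.5 kcal/mol too low, which counts as a hit.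

Is that bare figure the one to quote? Zero-point motion brings a barrier of 15.2 kcal/mol at ωB97M-V/def2-TZVP//B3LYP-D3(BJ)/def2-SVP in the gas phase, in electronic energy with zero-point energy, above the separated molecules. The enthalpy count comes to a barrier of 14.6 kcal/mol at ωB97M-V/def2-TZVP//B3LYP-D3(BJ)/def2-SVP in the gas phase, in enthalpy, above the separated molecules. The harmonic free energy gives a barrier of 27.6 kcal/mol at ωB97M-V/def2-TZVP//B3LYP-D3(BJ)/def2-SVP in the gas phase, in free energy (harmonic, 1 atm), above the separated molecules. With the low modes treated after Grimme, the figure is a barrier of 28.4 kcal/mol at ωB97M-V/def2-TZVP//B3LYP-D3(BJ)/def2-SVP in the gas phase, in free energy (low modes after Grimme, 1 atm), above the separated molecules. The standard state of a free energy for dissolved molecules fixes each species at unit molarity. On that footing the Grimme treatment yields a barrier of 26.5 kcal/mol at ωB97M-V/def2-TZVP//B3LYP-D3(BJ)/def2-SVP in the gas phase, in free energy (low modes after Grimme, 1 M), above the separated molecules.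

What does the choice of method do on fixed structures? On the geometries optimised at B3LYP-D3(BJ)/def2-SVP, the saddle point's and those of the minima on both sides, the barrier in electronic energy above the separated molecules in the gas phase comes to 5.8 kcal/mol at B3LYP-D3(BJ)/def2-SVP, 5.8 kcal/mol at B3LYP-D3(BJ)/6-31G(d), 4.0 kcal/mol at PBE0-D3(BJ)/def2-SVP, 6.2 kcal/mol at PBE0-D3(BJ)/def2-TZVP and 13.5 kcal/mol at ωB97M-V/def2-TZVP.

What does a surrounding continuum change? The barrier, counted from the separated molecules, falls by 1.1 kcal/mol on the way from the gas phase into a conductor-like polarizable continuum model of toluene, at B3LYP-D3(BJ)/def2-SVP, in electronic energy. The other medium comes next: the barrier, counted from the separated molecules, falls by 2.2 kcal/mol on the way from the gas phase into a conductor-like polarizable continuum model of acetonitrile, at B3LYP-D3(BJ)/def2-SVP, in electronic energy.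

Where does the step lead? The path ends at a reaction energy of -42.7 kcal/mol at ωB97M-V/def2-TZVP//B3LYP-D3(BJ)/def2-SVP in the gas phase, in electronic energy, between the minima at the two ends of the path. The relaxed partners give a reaction energy of -44.6 kcal/mol at ωB97M-V/def2-TZVP//B3LYP-D3(BJ)/def2-SVP in the gas phase, in electronic energy, between the separate, relaxed molecules of the two sides. The blind forecast of -38.0 kcal/mol for the reaction energy in electronic energy between the separate, relaxed molecules of the two sides at ωB97M-V/def2-TZVP//B3LYP-D3(BJ)/def2-SVP in the gas phase proved 6.6 kcal/mol too high.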